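`C[Si](C)(C)C[N:1]=[N+:2]=[N-:7].C[CH:4]=[CH2:6]`

Let us look at what sits where before we touch an energy. N1 of the azide carries a trimethylsilylmethyl group, N2 stands in the middle of the chain, and N7 is the terminal nitrogen with no substituent. On the alkene, C4 bears the methyl group and C6 is a plain methylene end. On the board the step is `C[Si](C)(C)C[N:1]=[N+:2]=[N-:7].C[CH:4]=[CH2:6]>>C[Si](C)(C)C[N:1]1[N:2]=[N:7][CH2:6][C@@H:4]1C`. As drawn, from left to right, this step is a 1,3-dipolar cycloaddition of an azide to an alkene. Two bonds form, N1-C4 and N7-C6, and the product is a five-membered ring. So the substituted nitrogen joins the carbon with the methyl group, and the bare end of the azide joins the methylene end.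

What would one say from the structures alone? The forecaster reasoned that the azide must bend in the transition state, and that this bending would make the step sluggish. The forecaster reasoned that the step would trade a pi bond and a weak cumulated dipole for two strong sigma bonds. It expected a clearly exothermic reaction.

Now we need an energy. What follows is electronic energy at ωB97M-V/def2-TZVP on geometries from B3LYP-D3(BJ)/def2-SVP in the gas phase, with each barrier counted from the separated molecules, wherever nothing else is named. The calculation finds a barrier of 18.9 kcal/mol in electronic energy above the separated molecules at ωB97M-V/def2-TZVP//B3LYP-D3(BJ)/def2-SVP in the gas phase. On the height of the climb, the blind forecast of 22.0 kcal/mol for the barrier in electronic energy above the separated molecules at ωB97M-V/def2-TZVP//B3LYP-D3(BJ)/def2-SVP in the gas phase lies 3.1 kcal/mol over the calculated value.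

We can quote that same saddle point in other kinds of energy, so let us walk through them. Zero-point energy is the vibrational energy that a molecule keeps even in its lowest vibrational state. That term brings us to a barrier of 20.1 kcal/mol in electronic energy with zero-point energy above the separated molecules at ωB97M-V/def2-TZVP//B3LYP-D3(BJ)/def2-SVP in the gas phase. Enthalpy comes next, at a barrier of 19.5 kcal/mol in enthalpy above the separated molecules at ωB97M-V/def2-TZVP//B3LYP-D3(BJ)/def2-SVP in the gas phase. Free energy is the next stop, and we write a barrier of 31.8 kcal/mol in free energy (harmonic, 1 atm) above the separated molecules at ωB97M-V/def2-TZVP//B3LYP-D3(BJ)/def2-SVP in the gas phase. The low modes are our next concern, and there we have a barrier of 32.7 kcal/mol in free energy (low modes after Grimme, 1 atm) above the separated molecules at ωB97M-V/def2-TZVP//B3LYP-D3(BJ)/def2-SVP in the gas phase. The standard state is the final thing to vary, and we write a barrier of 29.9 kcal/mol in free energy (harmonic, 1 M) above the separated molecules at ωB97M-V/def2-TZVP//B3LYP-D3(BJ)/def2-SVP in the gas phase. With the low modes treated after Grimme again, we get a barrier of 30.8 kcal/mol in free energy (low modes after Grimme, 1 M) above the separated molecules at ωB97M-V/def2-TZVP//B3LYP-D3(BJ)/def2-SVP in the gas phase.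

Now we keep the structures and change the method. Level after level on the same structures (the saddle point and the minima on both sides, from B3LYP-D3(BJ)/def2-SVP), the barrier in electronic energy above the separated molecules in the gas phase reads 13.2 kcal/mol at B3LYP-D3(BJ)/def2-SVP, 12.1 kcal/mol at B3LYP-D3(BJ)/6-31G(d), 18.4 kcal/mol at M06-2X/6-311+G(d,p) and 18.9 kcal/mol at ωB97M-V/def2-TZVP. Staying with the same functional, from B3LYP-D3(BJ)/def2-SVP to B3LYP-D3(BJ)/6-31G(d)//B3LYP-D3(BJ)/def2-SVP the barrier, counted from the separated molecules, falls by 1.1 kcal/mol; both barriers are in electronic energy in the gas phase. Changing the functional, from B3LYP-D3(BJ)/def2-SVP to M06-2X/6-311+G(d,p)//B3LYP-D3(BJ)/def2-SVP the barrier, counted from the separated molecules, rises by 5.2 kcal/mol; both barriers are in electronic energy in the gas phase.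

Finally we put a continuum around the molecules. First, going from the gas phase to a conductor-like polarizable continuum model of acetonitrile at B3LYP-D3(BJ)/def2-SVP, in electronic energy, raises the barrier, counted from the separated molecules, by 1.2 kcal/mol. Next, going from the gas phase to the SMD (solvation model based on density) continuum model of acetonitrile at B3LYP-D3(BJ)/def2-SVP, in electronic energy, moves the barrier, counted from the separated molecules, by 0.2 kcal/mol: the two values count as about the same. After that, going from the gas phase to a conductor-like polarizable continuum model of toluene at B3LYP-D3(BJ)/def2-SVP, in electronic energy, moves the barrier, counted from the separated molecules, by 0.7 kcal/mol: the two values count as about the same. And to close this round, going from the gas phase to the SMD (solvation model based on density) continuum model of toluene at B3LYP-D3(BJ)/def2-SVP, in electronic energy, moves the barrier, counted from the separated molecules, by 0.7 kcal/mol: the two values count as about the same.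

That leaves the question of where the step leads. The geometry's own level gives a reaction energy that comes to -25.1 kcal/mol in electronic energy between the minima at the two ends of the path at B3LYP-D3(BJ)/def2-SVP in the gas phase. The path ends with a reaction energy that comes to -30.1 kcal/mol in electronic energy between the minima at the two ends of the path at ωB97M-V/def2-TZVP//B3LYP-D3(BJ)/def2-SVP in the gas phase. We also note a reaction energy that comes to -33.6 kcal/mol in electronic energy between the separate, relaxed molecules of the two sides at ωB97M-V/def2-TZVP//B3LYP-D3(BJ)/def2-SVP in the gas phase. The blind forecast of -27.0 kcal/mol for the reaction energy in electronic energy between the separate, relaxed molecules of the two sides at ωB97M-V/def2-TZVP//B3LYP-D3(BJ)/def2-SVP in the gas phase lies 6.6 kcal/mol over the calculated value.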